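`CC(=O)/[CH:9]=[N+:2](/C)[O-:5].N#CC[CH:6]=[CH2:7]>>CC(=O)[C@@H:9]1[N:2](C)[O:5][C@@H:6](CC#N)[CH2:7]1`

`CC(=O)/[CH:9]=[N+:2](/C)[O-:5].O=[N+]([O-])[CH:6]=[CH2:7]>>CC(=O)[C@H:9]1[N:2](C)[O:5][C@H:6]([N+](=O)[O-])[CH2:7]1`

The two reactions shown share their class: either one, taken from left to right as drawn, is a 1,3-dipolar cycloaddition of a nitrone to an alkene.

One group on C6 is all that separates these two schemes: the cyanomethyl member has a cyanomethyl group there, the nitro member a nitro group. On the left of each arrow stand two molecules: the same nitrone, with an acetyl group on C9 and a methyl group on N2, and an alkene whose double bond joins C6 to the methylene end C7. On the right of each arrow stands one molecule, a five-membered ring made up of C9, N2, O5, C6 and C7. Two bonds are new on the right: C9-C7 forms, and O5-C6 forms. C9-N2 drops to a single bond, and C7-C6 drops to a single bond. No link between two atoms is gone, and the formal charges drawn on N2 and O5 are absent on the right. The changed group stands directly on C6, an atom whose bonds change: on the left that atom is an alkene carbon, on the right the ring carbon bonded to O5 and C7. In the cyanomethyl member the group is attached through its methylene carbon, which bears the cyano group; in the nitro member it is attached through its nitrogen.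

The same structures, those optimised at B3LYP-D3(BJ)/def2-SVP, are used at both levels; which member has the lower, that is the more negative, reaction energy is said only for differences above 1.0 kcal/mol; one definition serves both members: right-hand side less left-hand side, taken between the separate, relaxed molecules of the two sides; the reaction energies compared are electronic ones, for the gas phase.

The reaction energies at B3LYP-D3(BJ)/def2-SVP are -30.3 kcal/mol (the cyanomethyl member) and -31.7 kcal/mol (the nitro member), so that the nitro member lies 1.4 kcal/mol lower.

At ωB97M-V/def2-TZVP the cyanomethyl member shows a reaction energy of -35.7 kcal/mol, the nitro member one of -37.0 kcal/mol: a difference of 1.3 kcal/mol, and the nitro member lies lower.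

On paper, the nitro member's reaction forwards and the cyanomethyl member's backwards add up to an exchange, whose energy is the nitro member's reaction energy less the cyanomethyl member's.

On going from B3LYP-D3(BJ)/def2-SVP to ωB97M-V/def2-TZVP the reaction energy of the cyanomethyl member shifts by -5.4 kcal/mol, the one of the nitro member by -5.3 kcal/mol; the difference between the two changes by 0.1 kcal/mol, from -1.4 kcal/mol to -1.3 kcal/mol.

In this class, where 278 pairs of 342 reactions are counted, this change of level shifts a reaction energy by 3.6 kcal/mol and the difference within a pair by 0.8 kcal/mol, median sizes; in eight pairs out of ten the difference changes by at most 1.7 kcal/mol; for the 191 pairs that can be ranked at B3LYP-D3(BJ)/def2-SVP, the ranking at ωB97M-V/def2-TZVP is the same in 161, reversed in 1 and too close to call in 29; that count includes this pair.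

For one more pair from the class, take the difference at ωB97M-V/def2-TZVP to be its value at B3LYP-D3(BJ)/def2-SVP: within 1.7 kcal/mol of that value eight times out of ten; in 161 of the 191 ranked pairs the lower member stays the same; the 0.8 kcal/mol of a difference compares with 3.6 kcal/mol for a reaction energy on its own: at least double; the 1.7 kcal/mol reflects how the differences scatter, not how accurate either level is.

For this pair the rule is off by 0.1 kcal/mol, a miss within the 1.7 kcal/mol that covers eight pairs in ten; at B3LYP-D3(BJ)/def2-SVP as at ωB97M-V/def2-TZVP, the lower reaction energy belongs to the nitro member.

How often such an estimate holds was counted on some computed cases of the class; for further cases it may hold less often.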